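`FC(F)(F)/[C:6](=[CH:7]\COC[CH:2]=[CH2:5])[CH:8]=[CH2:1]`

Start with what sits where. The trifluoromethyl group sits on C6, which is double-bonded to C7 and singly bonded to C8. C8 is double-bonded to the end carbon C1. C7 carries the tether: a methylene, the ether oxygen, a second methylene. That chain ends at C2, which is double-bonded to the terminal C5. C1 and C5 carry only hydrogens. The whole step as drawn: `FC(F)(F)/[C:6](=[CH:7]\COC[CH:2]=[CH2:5])[CH:8]=[CH2:1]>>FC(F)(F)[C:6]1=[CH:8][CH2:1][CH2:5][C@H:2]2COC[C@@H:7]21`.

As drawn, from left to right, this step is an intramolecular Diels-Alder reaction.

Two bonds form, C7-C2 and C1-C5. C6-C8 rises to a double bond, while C7-C6 drops to a single bond, C8-C1 drops to a single bond and C2-C5 drops to a single bond. The product is drawn with a six-membered carbon ring fused to a five-membered ring that holds the ether oxygen. The transition state on this path is trans: the two rings meet at a reacting carbon-carbon bond, with the ring fusion trans.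

What would the structures alone suggest? The forecaster reasoned that the trifluoromethyl group should pull electron density from the diene. It reasoned that the plain alkene end would offer no acceptor, so no strong donor-acceptor match should help. The forecaster thought the tether should lower the entropic cost, but it judged the ether chain slightly tight. The forecaster reasoned that a trans fusion of these rings should cost more than a cis one. It expected the planar conjugated reactant to need a twist into the s-cis form, and that twist should add to the barrier. The forecaster concluded that this saddle point should lie above the estimate for a tether with no such costs. For the energy of the whole step, the forecaster reasoned that trading two pi bonds for two sigma bonds should release energy, and that the trans fusion and the lost diene conjugation should take some of it back.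

For the energies, here the level is ωB97M-V/def2-TZVP//B3LYP-D3(BJ)/def2-SVP in the gas phase, energies are told in electronic energy and a barrier is measured from the reactant at its lowest located minimum, save where something else is named. The calculation gives a 22.4 kcal/mol barrier in electronic energy above the reactant at its lowest located minimum at ωB97M-V/def2-TZVP//B3LYP-D3(BJ)/def2-SVP in the gas phase. The blind forecast of 28.0 kcal/mol for the barrier in electronic energy above the reactant at its lowest located minimum at ωB97M-V/def2-TZVP//B3LYP-D3(BJ)/def2-SVP in the gas phase came out 5.6 kcal/mol too high.

Same saddle point, same structures, other levels next. On the geometries optimised at B3LYP-D3(BJ)/def2-SVP, the saddle point's and those of the minima on both sides, the barrier in electronic energy above the reactant at its lowest located minimum in the gas phase comes to 17.5 kcal/mol at B3LYP-D3(BJ)/def2-SVP, 19.6 kcal/mol at B3LYP-D3(BJ)/def2-TZVP, 20.0 kcal/mol at M06-2X/6-31G(d), 20.8 kcal/mol at ωB97X-D/def2-SVP and 22.4 kcal/mol at ωB97M-V/def2-TZVP. Against the level that made the geometries, in electronic energy in the gas phase, the change from B3LYP-D3(BJ)/def2-SVP to B3LYP-D3(BJ)/def2-TZVP//B3LYP-D3(BJ)/def2-SVP raises the barrier, counted from the reactant at its lowest located minimum, by 2.1 kcal/mol. Next, in electronic energy in the gas phase, the change from B3LYP-D3(BJ)/def2-SVP to M06-2X/6-31G(d)//B3LYP-D3(BJ)/def2-SVP raises the barrier, counted from the reactant at its lowest located minimum, by 2.5 kcal/mol. Then, in electronic energy in the gas phase, the change from B3LYP-D3(BJ)/def2-SVP to ωB97X-D/def2-SVP//B3LYP-D3(BJ)/def2-SVP raises the barrier, counted from the reactant at its lowest located minimum, by 3.3 kcal/mol.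

Now where the step leads. The step has a reaction energy that comes to -43.8 kcal/mol in electronic energy between the minima at the two ends of the path at ωB97M-V/def2-TZVP//B3LYP-D3(BJ)/def2-SVP in the gas phase. The geometry's own level yields a reaction energy that comes to -41.2 kcal/mol in electronic energy between the minima at the two ends of the path at B3LYP-D3(BJ)/def2-SVP in the gas phase. The step also comes with a reaction energy that comes to -42.7 kcal/mol in electronic energy between the reactant and the product, each at its lowest located minimum at ωB97M-V/def2-TZVP//B3LYP-D3(BJ)/def2-SVP in the gas phase. The blind forecast of -33.0 kcal/mol for the reaction energy in electronic energy between the reactant and the product, each at its lowest located minimum at ωB97M-V/def2-TZVP//B3LYP-D3(BJ)/def2-SVP in the gas phase came out 9.7 kcal/mol too high.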